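`C/[N:8]=[N+:4](\C)[N-:1]C(=O)CC#N.FC(F)(F)[C:9]#[CH:3]>>C[N:8]1[N:4](C)[N:1](C(=O)CC#N)[C:9](C(F)(F)F)=[CH:3]1`

`C/[N:8]=[N+:4](\C)[N-:1]C(=O)CC#N.C[C:9]#[CH:3]>>C[N:8]1[N:4](C)[N:1](C(=O)CC#N)[C:9](C)=[CH:3]1`

The two reactions drawn here belong to one class: read from left to right, each is a 1,3-dipolar cycloaddition of an azimine to an alkyne.

The azimine is the same in the trifluoromethyl member and the methyl member: a chain of three nitrogens, N8, N4 and N1. N8 carries a methyl group and is drawn double-bonded to N4. N4 carries another methyl group and a formal plus charge. N1 carries the formal minus charge and an acyl group, in which a carbonyl carbon is joined to a methylene that ends in a cyano group. The other partner in each reaction is a terminal alkyne, with C3 bearing the hydrogen and C9 bearing the substituent. The bond changes are shared as well. Two new bonds form, N8-C3 and N1-C9, one at each end of the nitrogen chain, and a ring of five atoms closes. Nothing breaks outright: N8-N4 drops to a single bond, and C3-C9 drops to a double bond. The one group that differs stands on C9: it is trifluoromethyl in the trifluoromethyl member and methyl in the methyl member. It sits directly on an atom that gains a bond. Each product is a neutral ring of three nitrogens in a row and two carbons, with methyl groups on N8 and N4, the acyl group on N1, hydrogen on C3 and the varied group on C9.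

For either member a barrier is the height above the separated molecules; the barriers are told in electronic energy, all of them at B3LYP-D3(BJ)/def2-SVP; which barrier is the lower is said only for gaps over 1.0 kcal/mol; one set of geometries, from the gas phase, serves both media.

For the trifluoromethyl member the barrier in the gas phase is 5.1 kcal/mol, for the methyl member it is 5.8 kcal/mol: the two lie 0.7 kcal/mol apart, too close to call.

In a conductor-like polarizable continuum model of toluene the barrier is 5.8 kcal/mol for the trifluoromethyl member and 8.1 kcal/mol for the methyl member, a gap of 2.3 kcal/mol with the trifluoromethyl member as the lower.

Going from the gas phase to the conductor-like model of toluene, the barrier of the trifluoromethyl member moves by +0.7 kcal/mol, that of the methyl member by +2.3 kcal/mol; the gap between the two, counted as the methyl member's barrier less the trifluoromethyl member's, changes from +0.7 kcal/mol to +2.3 kcal/mol, by 1.6 kcal/mol.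

Among 532 counted pairs that 359 reactions of the class form, 2.0 kcal/mol is the median size of a barrier's move and 0.6 kcal/mol that of a gap's; eight of ten gaps move by 1.2 kcal/mol or less; 355 of the pairs have a gap that is called in the gas phase: in the conductor-like model of toluene the order is kept in 325 of these, turned round in 2 and too close to call in 28; this pair is among those counted.

As for a further pair of this class, carry the gap over from the gas phase to the conductor-like model of toluene unchanged and allow 1.2 kcal/mol, which covers eight cases of ten; a barrier by itself moves by 2.0 kcal/mol in the median, at least twice as far as a gap (0.6 kcal/mol); none of these numbers says how accurate the continuum model is.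

Here the gap moves by 1.6 kcal/mol and so lies beyond the 1.2 kcal/mol that eight of ten keep; in the gas phase the two are too close to call; in the conductor-like model of toluene the trifluoromethyl member has the lower barrier.

How often such an estimate holds was counted on some computed cases of the class; for further cases it may hold less often.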